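`Fc1c(F)c(F)c([N:6]=[N+:2]=[N-:5])c(F)c1F.O=C[CH:7]=[CH2:9]`

Two bonds have to be made, N6-C7 and N5-C9, and the drawing names them: `Fc1c(F)c(F)c([N:6]=[N+:2]=[N-:5])c(F)c1F.O=C[CH:7]=[CH2:9]>>O=C[C@H:7]1[N:6](c2c(F)c(F)c(F)c(F)c2F)[N:2]=[N:5][CH2:9]1`. As drawn, none is broken outright. N6-N2 drops to a single bond, and C7-C9 drops to a single bond. N5-N2 is drawn double on both sides, and the drawing alone says nothing of it beyond that.

Take nothing on trust and read the atoms one by one. The azide `[N-:5]=[N+:2]=[N:6]c1c(F)c(F)c(F)c(F)c1F` holds N6, N2 and N5 in a chain. N6 carries the pentafluorophenyl ring and keeps it in the drawn product. N2 is the middle nitrogen, with the formal positive charge, and N5 is the end nitrogen, with the formal negative charge. The alkene `[CH2:9]=[CH:7]C=O` holds C7 and C9. C7 carries the carbonyl group, and C9 is the methylene end. In the drawn product, N5 is bonded to C9, C9 to C7 and C7 to N6, and N6, N2, N5, C9 and C7 are joined in a ring of five atoms.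

The step drawn here, read from left to right, is a 1,3-dipolar cycloaddition of an azide to an alkene.

A sceptic wants the terms of every number stated. What follows is electronic energy at B3LYP-D3(BJ)/def2-SVP in the gas phase, with each barrier counted from the complex of the two partners, wherever nothing else is named. Bond orders are Wiberg bond orders in the IAO basis.

How far from each other are N6 and C7, and N5 and C9? 2% into the stretch of the path in which the bonds change, the electronic energy at B3LYP-D3(BJ)/def2-SVP in the gas phase stands at 7.5 kcal/mol above the complex of the two partners; N6-C7 is 2.57 Å long (bond order 0.04), N5-C9 is 2.60 Å long (0.06).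

Where does the transition state lie? The transition state is reached at 47% of the stretch of the path in which the bonds change.

How far have the bond changes come there? Judged by how far the bond changes have come at the transition state, 38% on average (under 40% early, over 60% late), the transition state is early; the per cent of the stretch says where it lies on the way, which is another measure. Along the path the bonds change in one stage.

N6, C7, C9, N5 and N2 make up the ring of five reacting atoms at the transition state. The carbonyl group on C7 is s-trans there: its oxygen stands on the side of its bond to C7 away from the double bond C7-C9.

How high does that transition state stand? The calculation gives a barrier of 17.7 kcal/mol above the complex of the two partners, in electronic energy at B3LYP-D3(BJ)/def2-SVP in the gas phase. Beside it stands a barrier of 22.1 kcal/mol above the complex of the two partners, in electronic energy at ωB97M-V/def2-TZVP//B3LYP-D3(BJ)/def2-SVP in the gas phase.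

What do N6-C7 and N5-C9 measure further along? 51% into the stretch of the path in which the bonds change, the electronic energy at B3LYP-D3(BJ)/def2-SVP in the gas phase stands at 17.7 kcal/mol above the complex of the two partners; N6-C7 is 2.13 Å long (bond order 0.33), N5-C9 is 1.97 Å long (0.50).

From the point at 51% of that stretch the energy has 32.2 kcal/mol yet to fall to the minimum at the product end of the path. Next comes a reaction energy of -14.5 kcal/mol between the minima at the two ends of the path, in electronic energy at B3LYP-D3(BJ)/def2-SVP in the gas phase.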